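`C[B:4](C)[C@H:1]1[CH:9]=[CH:7][CH:2]=[C:8]1c1ccccc1F`

Question: when the boron atom B4 of `C[B:4](C)[C@H:1]1[CH:9]=[CH:7][CH:2]=[C:8]1c1ccccc1F` leaves C1 for a neighbouring ring carbon, does it go more readily to C9 or to C8, and in what do the two transition states differ?

The bonds come first. B4-C1 breaks on both paths, and the new bond to boron goes to one of the two ring neighbours of C1. C9 carries a hydrogen. C8 carries the ortho-fluorophenyl group, and this is the group in the names of the two paths.

The shift away from the group is drawn as `C[B:4](C)[C@H:1]1[CH:9]=[CH:7][CH:2]=[C:8]1c1ccccc1F>>C[B:4](C)[C@@H:9]1[CH:1]=[C:8](c2ccccc2F)[CH:2]=[CH:7]1`. Here B4-C9 forms and B4-C1 breaks. C1-C8 rises to a double bond and C7-C2 rises to a double bond, while C9-C7 drops to a single bond and C2-C8 drops to a single bond. Boron then stands on C9, and the product is `CB(C)[C@H]1C=CC(c2ccccc2F)=C1`.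

The shift onto the substituted carbon is drawn as `C[B:4](C)[C@H:1]1[CH:9]=[CH:7][CH:2]=[C:8]1c1ccccc1F>>C[B:4](C)[C@@:8]1(c2ccccc2F)[CH:1]=[CH:9][CH:7]=[CH:2]1`. Here B4-C8 forms and B4-C1 breaks. C1-C9 rises to a double bond and C2-C7 rises to a double bond, while C8-C2 drops to a single bond and C7-C9 drops to a single bond. C8 then carries both boron and the fluorophenyl group, and the product is `CB(C)C1(c2ccccc2F)C=CC=C1`.

Both paths keep the five-membered ring, with one ring carbon bearing boron on each side of the arrow. Three things are open. How far have the bonds to boron come at each transition state? How high is each barrier? How do the two reaction energies compare?

For the progress of a bond, by bond order is meant the Wiberg bond order in the IAO basis, at B3LYP-D3(BJ)/def2-SVP. How far has the shift away from the group come at its saddle point? B4-C1 at the transition state of the shift away from the group path, 1.82 Å, is longer than B4-C9, 1.76 Å, and B4-C9 stands at 64% of its change in bond order at the transition state of the shift away from the group path. And the shift onto the substituted carbon? B4-C8 at the transition state of the shift onto the substituted carbon path, 1.78 Å, is shorter than B4-C1, 1.84 Å, and B4-C8 stands at 64% of its change in bond order at the transition state of the shift onto the substituted carbon path. As for the position on each path, the transition state is central in both paths.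

Now the heights. Both barriers start from the same structure, the reactant drawn at the top, and what follows is electronic energy at ωB97M-V/def2-TZVP on geometries from B3LYP-D3(BJ)/def2-SVP in the gas phase wherever nothing else is named, with each barrier counted from the reactant at its lowest located minimum. For this fork, going from the shift away from the group path to the shift onto the substituted carbon path raises the barrier in electronic energy above the reactant at its lowest located minimum at ωB97M-V/def2-TZVP//B3LYP-D3(BJ)/def2-SVP in the gas phase by 2.8 kcal/mol, from 4.7 kcal/mol to 7.5 kcal/mol. The shift away from the group path is favoured over the shift onto the substituted carbon path, of the paths computed.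

In what do the two transition states differ? On the side of C1, the two paths are about the same in the B4-C1 distance and the share of its change in bond order that B4-C1 has made, all at the transition state. The drawn structures differ in the carbon that receives boron: C9 with its hydrogen, C8 with its fluorophenyl group.

Next come the two products, each with boron on its new carbon. The reaction energy in electronic energy between the separate, relaxed molecules of the two sides at ωB97M-V/def2-TZVP//B3LYP-D3(BJ)/def2-SVP in the gas phase on the shift onto the substituted carbon path, 4.6 kcal/mol, is higher than that on the shift away from the group path, 2.7 kcal/mol.

And with the method that supplied the geometries? The barrier in electronic energy above the reactant at its lowest located minimum at B3LYP-D3(BJ)/def2-SVP in the gas phase on the shift onto the substituted carbon path, 10.1 kcal/mol, is higher than that on the shift away from the group path, 6.0 kcal/mol.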